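In this case the substrate `[CH2:8]=[CH:9][O:2][C@@H:1]([C:5]#[C:3]C)C(F)(F)F` carries a trifluoromethyl group and a hydrogen on C1, the carbon bearing O2. C5 joins C1 to the alkyne partner C3, which bears a methyl group, and O2 carries the vinyl group C9 and C8, with C8 as its methylene end. The step as drawn, with labels on the reacting atoms, is `C[C:3]#[C:5][C@@H:1](C(F)(F)F)[O:2][CH:9]=[CH2:8]>>C[C:3]([CH2:8][CH:9]=[O:2])=[C:5]=[CH:1]C(F)(F)F`. Reading the two sides, C8-C3 forms and O2-C1 breaks. C9-O2 rises to a double bond, C1-C5 rises to a double bond, and C8-C9 drops to a single bond, while C5-C3 goes from triple to double as drawn. At the transition state the reacting atoms form a ring of six atoms.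

The step drawn here, read from left to right, is a propargyl Claisen-type [3,3]-sigmatropic rearrangement to an allene. In the computed transition state, the group on the carbon losing its bond to oxygen is pseudo-axial: seen along the breaking bond, it lies nearer than that carbon's hydrogen to the carbon beyond the oxygen; the pseudo-equatorial arrangement was not computed, so this barrier is that of the pseudo-axial arrangement alone and is not shown to be the reaction's lowest.

From the structures alone, one would expect a single cyclic reorganisation with no intermediate. Some positive character should develop at C1 as the carbon-oxygen bond loosens, and the forecaster judged the trifluoromethyl group on that carbon to disfavour it. The forecaster reasoned that the linear alkyne would have to bend toward the allene geometry, and that this should add to the barrier. The methyl group on C3 was thought to offer mild stabilisation at the bond-forming end. The forecaster expected a barrier a little above that of the unsubstituted parent. For the overall change, the forecaster reasoned that trading a carbon-oxygen single bond and a carbon-carbon double bond for a carbon-oxygen double bond and a carbon-carbon single bond should be strongly favourable. It expected part of this to be given back because an allene would be less stable than the alkyne it replaces. It expected a further loss from the trifluoromethyl group on the allene. The result should be clearly downhill but moderated.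

For what follows, energies are given in electronic energy at ωB97M-V/def2-TZVP//B3LYP-D3(BJ)/def2-SVP in the gas phase, unless something else is named, and a barrier is counted from the reactant at its lowest located minimum. The calculation arrives at a barrier of 31.5 kcal/mol in electronic energy above the reactant at its lowest located minimum at ωB97M-V/def2-TZVP//B3LYP-D3(BJ)/def2-SVP in the gas phase. The blind forecast of 33.0 kcal/mol for the barrier in electronic energy above the reactant at its lowest located minimum at ωB97M-V/def2-TZVP//B3LYP-D3(BJ)/def2-SVP in the gas phase came out 1.5 kcal/mol too high, which counts as a hit.

The same saddle point can be quoted in other kinds of energy. The vibrations enter with a barrier of 30.4 kcal/mol in electronic energy with zero-point energy above the reactant at its lowest located minimum at ωB97M-V/def2-TZVP//B3LYP-D3(BJ)/def2-SVP in the gas phase. Thermal terms then bring a barrier of 29.8 kcal/mol in enthalpy above the reactant at its lowest located minimum at ωB97M-V/def2-TZVP//B3LYP-D3(BJ)/def2-SVP in the gas phase. Entropy enters with a barrier of 32.3 kcal/mol in free energy (harmonic, 1 atm) above the reactant at its lowest located minimum at ωB97M-V/def2-TZVP//B3LYP-D3(BJ)/def2-SVP in the gas phase. A change of standard state gives a barrier of 32.3 kcal/mol in free energy (harmonic, 1 M) above the reactant at its lowest located minimum at ωB97M-V/def2-TZVP//B3LYP-D3(BJ)/def2-SVP in the gas phase.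

The treatment of low modes after Grimme places each vibration's entropy between that of a harmonic oscillator and that of a free rotor, nearer the rotor the softer the vibration, while zero-point energy and enthalpy stay harmonic. This treatment yields a barrier of 31.4 kcal/mol in free energy (low modes after Grimme, 1 atm) above the reactant at its lowest located minimum at ωB97M-V/def2-TZVP//B3LYP-D3(BJ)/def2-SVP in the gas phase. Its counterpart at the other standard state is a barrier of 31.4 kcal/mol in free energy (low modes after Grimme, 1 M) above the reactant at its lowest located minimum at ωB97M-V/def2-TZVP//B3LYP-D3(BJ)/def2-SVP in the gas phase.

The structures can also be held fixed while the method varies. Across the methods, the barrier in electronic energy above the reactant at its lowest located minimum in the gas phase, always with the saddle point and the minima on both sides as optimised at B3LYP-D3(BJ)/def2-SVP, comes to 26.5 kcal/mol at B3LYP-D3(BJ)/def2-SVP, 26.9 kcal/mol at B3LYP/6-31G(d), 24.2 kcal/mol at B3LYP-D3(BJ)/6-31G(d), 32.6 kcal/mol at M06-2X/def2-TZVP and 31.5 kcal/mol at ωB97M-V/def2-TZVP. Set against the geometry's own level, in electronic energy in the gas phase, the change from B3LYP-D3(BJ)/def2-SVP to M06-2X/def2-TZVP//B3LYP-D3(BJ)/def2-SVP raises the barrier, counted from the reactant at its lowest located minimum, by 6.1 kcal/mol. Then, in electronic energy in the gas phase, the change from B3LYP-D3(BJ)/def2-SVP to B3LYP-D3(BJ)/6-31G(d)//B3LYP-D3(BJ)/def2-SVP lowers the barrier, counted from the reactant at its lowest located minimum, by 2.3 kcal/mol. The third comparison concerns the functional without its dispersion term: in electronic energy in the gas phase, the change from B3LYP-D3(BJ)/def2-SVP to B3LYP/6-31G(d)//B3LYP-D3(BJ)/def2-SVP moves the barrier, counted from the reactant at its lowest located minimum, by 0.4 kcal/mol, which counts as about the same.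

The step to `CC(=C=CC(F)(F)F)CC=O` carries a reaction energy in electronic energy between the minima at the two ends of the path at ωB97M-V/def2-TZVP//B3LYP-D3(BJ)/def2-SVP in the gas phase that comes to -21.2 kcal/mol. The calculation also holds a reaction energy in electronic energy between the minima at the two ends of the path at B3LYP-D3(BJ)/def2-SVP in the gas phase that comes to -22.0 kcal/mol. Next stands a reaction energy in electronic energy between the separate, relaxed molecules of the two sides at ωB97M-V/def2-TZVP//B3LYP-D3(BJ)/def2-SVP in the gas phase that comes to -21.7 kcal/mol. The blind forecast of -14.0 kcal/mol for the reaction energy in electronic energy between the separate, relaxed molecules of the two sides at ωB97M-V/def2-TZVP//B3LYP-D3(BJ)/def2-SVP in the gas phase came out 7.7 kcal/mol too high.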